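The question is how the ring of `C[C@@H:1]1[CH2:6][C:4](=O)[N:8]1C` comes apart, in what order its bonds change, and how high the barrier is.

The reactant is a ring of four atoms. C1 bears a methyl group and one hydrogen, and its neighbours in the ring are N8 and C6. C6 is a plain methylene group, bonded to C1 and C4. C4 is the carbonyl carbon, with its oxygen outside the ring, and it is bonded to C6 and N8. N8 carries a methyl group of its own and no hydrogen. C1 is the one stereocentre of the reactant, and neither product has one. C1-N8 and C6-C4 both break, and no new bond forms. C6-C1 rises to a double bond in `[CH2:6]=[CH:1]C`, and N8-C4 rises to a double bond in `C[N:8]=[C:4]=O`. The methyl group on C1 stays with the alkene, the methyl group on N8 stays with the isocyanate, and C4 keeps its oxygen.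

The step drawn here, read from left to right, is a [2+2] cycloreversion of a beta-lactam to an alkene and an isocyanate.

From the structures one would expect the two ring bonds to behave differently. The forecaster reasoned that breaking C1-N8 would place partial positive character on C1. It reasoned that the methyl group on C1 would support this charge. The released nitrogen should carry its lone pair next to the carbonyl, and that lone pair would spread negative charge onto oxygen. Breaking C6-C4 would instead give a primary carbon fragment and an acyl-type centre. The forecaster judged that both would be far less stabilised. It concluded that C1-N8 should stretch well ahead of C6-C4.

The forecaster expected this stabilisation to be enough for one transition state on a path in one stage, with no intermediate. The second bond would then break in a continuous descent to the products. It pictured that transition state roughly midway between reactant and products. The forecaster thought of the reverse as a demanding addition of the isocyanate to the alkene. It reasoned that zwitterion-like character should lower the cost of opening the ring. It guessed a figure for the barrier on that reasoning.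

The path itself comes next, from the reactant end onward. Two matters stand in order along the way: where the saddle point lies, and how the two breaking bonds relate to each other. Barriers are counted from the minimum at the reactant end of the path; unless something else is named they are given in electronic energy, in the gas phase, at B3LYP-D3(BJ)/def2-SVP. Bond orders are Wiberg bond orders in the IAO basis. At each point of the path, the lengths and bond orders of the two ring bonds are the things to compare.

The two ring bonds are what to look at in the molecule: 2% into the stretch of the path in which the bonds change, the electronic energy at B3LYP-D3(BJ)/def2-SVP in the gas phase stands at 18.1 kcal/mol above the minimum at the reactant end of the path; C6-C4 is 1.52 Å long (bond order 0.92), C1-N8 is 1.70 Å long (0.86).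

Where does the transition state lie? The transition state comes at 65% of the stretch of the path in which the bonds change. The blind forecast that the transition state would be central does not hold: judged by how far the bond changes have come, the transition state is late.

What does it cost to reach that saddle point? The climb comes out as a barrier of 55.0 kcal/mol in electronic energy above the minimum at the reactant end of the path at B3LYP-D3(BJ)/def2-SVP in the gas phase. Beside that figure stands a barrier of 57.1 kcal/mol in electronic energy above the minimum at the reactant end of the path at ωB97M-V/def2-TZVP//B3LYP-D3(BJ)/def2-SVP in the gas phase. As for the height of this climb, the blind forecast of 45.0 kcal/mol for the barrier in electronic energy above the minimum at the reactant end of the path at B3LYP-D3(BJ)/def2-SVP in the gas phase came out 10.0 kcal/mol too low.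

Do the two ring bonds change together or one after the other? C1-N8 is half changed at 45% of the stretch of the path in which the bonds change, and C6-C4 is half changed at 65% of that stretch. At the transition state, C1-N8 is further along than C6-C4. Turning to the sequence, the blind forecast that C1-N8 would change before C6-C4 along the path holds: along the path C6-C4 lags behind C1-N8. The shape of the profile is the remaining matter: the forecast that the path would run in one stage holds: the path runs in one stage.

The same two ring bonds deserve a second look on the far side of the saddle point. 75% into the stretch of the path in which the bonds change, the electronic energy at B3LYP-D3(BJ)/def2-SVP in the gas phase stands at 52.6 kcal/mol above the minimum at the reactant end of the path; C6-C4 is 2.02 Å long (bond order 0.29), C1-N8 is 2.36 Å long (0.06).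

The point at 75% of that stretch is not the path's end: its energy stands 37.8 kcal/mol above the minimum at the product end of the path. The step comes with a reaction energy of 14.8 kcal/mol in electronic energy between the minima at the two ends of the path at B3LYP-D3(BJ)/def2-SVP in the gas phase.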